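Read `C[N+:4](=[CH2:7])[C-:2](C(F)(F)F)[C:6](C1OCCO1)=[O:3]>>C[N:4]1[CH2:7][O:3][C:6](C2OCCO2)=[C:2]1C(F)(F)F` from the groups outward: C2 carries a trifluoromethyl group and stands between N4 and the ketone carbon C6, N4 carries a methyl group, C7 is a methylene end, and C6 carries, besides O3, a cyclic acetal whose carbon is held between two ring oxygens. The step drawn here, read from left to right, is a ring closure of an acyl azomethine ylide to a 4-oxazoline. On the left, the chain C7, N4, C2, C6, O3 is open, and the molecule carries two formal charges, plus on N4 and minus on C2. N4 is double-bonded to C7, and C6 is double-bonded to O3. The two ends of that chain are the methylene carbon C7 and the carbonyl oxygen O3, and the new bond joins them: C7-O3 forms. The product has a five-membered ring made of C7, N4, C2, C6 and O3, with one nitrogen and one oxygen in it, and it carries no formal charge. N4-C7 drops to a single bond, which leaves N4 as an amine nitrogen with three single bonds to carbon. C6-O3 drops to a single bond, and O3 is now an ring oxygen bonded to two carbons. C2-C6 rises to a double bond inside the new ring, with the trifluoromethyl group and N4 on C2, and the acetal and O3 on C6. No structure was relaxed in a solvent model: each such model acts on the gas-phase geometries as they are; barriers are told in electronic energy, at B3LYP-D3(BJ)/def2-SVP; the zero of every barrier is the reactant at its lowest located minimum. This step has a barrier of 5.3 kcal/mol in a conductor-like polarizable continuum model of acetonitrile and one of 4.6 kcal/mol in the SMD (solvation model based on density) continuum model of acetonitrile; that makes a shift of -0.7 kcal/mol. Looking at all 43 counted steps of this class, the shifts centre on a median of -0.5 kcal/mol, with eight of ten inside -0.7 kcal/mol to -0.4 kcal/mol; this step, itself counted, lies at the lower edge of that span. Where a further step of this class comes in, the estimate of the barrier in the SMD model of acetonitrile is the value in the conductor-like model of acetonitrile less 0.5 kcal/mol; the margin that goes with the estimate is 0.2 kcal/mol (so far does the span reach from its median); the margin tells how well the one model's barrier can stand in for the other's, nothing on either model's accuracy. For the step at hand, 5.3 kcal/mol less 0.5 kcal/mol gives 4.8 kcal/mol, while the SMD model of acetonitrile gives 4.6 kcal/mol; the gap, 0.2 kcal/mol, lies inside the margin; had nothing been taken off, 0.7 kcal/mol would lie between the two.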